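`C[C@@:11]12[CH:8]=[CH:1][C@@H:5]([O:3][C:4]1=O)[CH:7]=[C:9]2C(F)(F)F>>C[c:11]1[cH:8][cH:1][cH:5][cH:7][c:9]1C(F)(F)F.O=[C:4]=[O:3]`

`CS[C:9]1=[CH:7][C@H:5]2[CH:1]=[CH:8][C@:11]1(C)[C:4](=O)[O:3]2>>CS[c:9]1[c:11](C)[cH:8][cH:1][cH:5][cH:7]1.O=[C:4]=[O:3]`

The two reactions drawn here belong to one class: read from left to right, each is a retro-Diels-Alder loss of carbon dioxide from the bicyclic adduct of a 2-pyrone and an alkyne.

The trifluoromethyl member and the methylthio member share one bicyclic lactone skeleton. Its two bridgeheads are C11, which carries a methyl group, and C5, which carries a hydrogen. Three two-atom bridges join them: the alkene carbons C8 and C1, the alkene carbons C9 and C7, and the lactone unit of C4 and O3, with C4 bonded to C11 and O3 bonded to C5. Any two of these bridges close a six-membered ring through the bridgeheads. In both members two bonds break, C11-C4 and C5-O3, and none forms. The one group that is changed stands on C9: a trifluoromethyl group in the trifluoromethyl member, a methylthio group, attached through sulfur, in the methylthio member. C9 is an alkene carbon bonded to C7 and C11; it is the direct neighbour of C11, an end of C11-C4, and lies two bonds from C5, an end of C5-O3. O3-C4 rises to a double bond, and C4, O3 and the carbonyl oxygen make up carbon dioxide, one product of each member. The six carbons C11, C8, C1, C5, C7 and C9 make up the benzene ring of the other product, where the group on C9 stands next to the methyl group on C11.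

The kind of energy and the level stay the same throughout: electronic energy, at B3LYP-D3(BJ)/def2-SVP; either member's barrier starts from the reactant at its lowest located minimum; each structure is the one optimised in the gas phase, with the solvent model added by a single-point calculation; no lower barrier is named where the two lie within 1.0 kcal/mol.

The trifluoromethyl member's barrier stands at 14.9 kcal/mol and the methylthio member's at 13.1 kcal/mol in the gas phase; the gap is 1.8 kcal/mol, and the lower barrier is the methylthio member's.

In a conductor-like polarizable continuum model of toluene one finds a barrier of 14.7 kcal/mol for the trifluoromethyl member and of 12.3 kcal/mol for the methylthio member: the two lie 2.4 kcal/mol apart, and the methylthio member has the lower barrier.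

The change from the gas phase to the conductor-like model of toluene moves the trifluoromethyl member's barrier by -0.2 kcal/mol and the methylthio member's by -0.8 kcal/mol; the gap, the methylthio member's barrier less the trifluoromethyl member's, goes from -1.8 kcal/mol to -2.4 kcal/mol: a move of 0.6 kcal/mol.

For the 329 pairs counted in this class, which 247 reactions make up, the same change of medium moves a barrier by 0.5 kcal/mol in the median and a pair's gap by 0.2 kcal/mol, sizes without sign; eight of ten gaps move by 0.4 kcal/mol or less; where the gap is called in the gas phase, in 129 pairs, the order holds in the conductor-like model of toluene in 115, turns in none and is too close to call in 14; this pair is among those counted.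

When a further pair of the class is taken up, the gap in the gas phase carries over to the conductor-like model of toluene as it is, within 0.4 kcal/mol in eight cases of ten; a single barrier is another matter: its median move, 0.5 kcal/mol, is at least twice the gap's, 0.2 kcal/mol; the 0.4 kcal/mol comes from the spread of the gaps' moves and says nothing of the error of the continuum model.

This pair's own move of the gap, 0.6 kcal/mol, lies beyond the 0.4 kcal/mol that covers eight cases of ten; and the order stands: the lower barrier is the methylthio member's in the gas phase and in the conductor-like model of toluene.

How often such an estimate holds was counted on some computed cases of the class; for further cases it may hold less often.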